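Start with what stands on the reacting atoms. In the diene `CS(=O)(=O)[C:6]([CH:9]=[CH2:1])=[CH2:4]` the methylsulfonyl group is on the inner carbon C6, right next to the terminal carbon C4. The other terminal carbon, C1, is joined to C9 and carries no substituent. In the partner `NC(=O)[CH:2]=[CH2:5]` the amide group stands on C2, and C5 is a bare methylene end.

Two ends can meet two ends in two ways. In the meta paths C1-C5 and C4-C2 form, and in the para paths C1-C2 and C4-C5 form. Each of these comes in an exo and an endo version, which makes four paths from the same two molecules. Their products, taken as exo meta, exo para, endo meta and endo para, are `CS(=O)(=O)[C:6]1=[CH:9][CH2:1][CH2:5][C@H:2](C(N)=O)[CH2:4]1`, `CS(=O)(=O)[C:6]1=[CH:9][CH2:1][C@@H:2](C(N)=O)[CH2:5][CH2:4]1`, `CS(=O)(=O)[C:6]1=[CH:9][CH2:1][CH2:5][C@@H:2](C(N)=O)[CH2:4]1` and `CS(=O)(=O)[C:6]1=[CH:9][CH2:1][C@H:2](C(N)=O)[CH2:5][CH2:4]1`. The meta products are drawn as mirror images of each other, as are the para products, but each path gives both enantiomers. On every path the reacting atoms form a ring of six atoms at the transition state, with the amide carbonyl group s-cis to the reacting double bond C5-C2. C9-C6 rises to a double bond, while C1-C9, C6-C4 and C5-C2 each drop to a single bond.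

From the drawings alone, the forecaster expected that the sulfonyl group would polarize the diene and that the amide group would polarize its partner. The forecaster reasoned that pairing C4 with C2 and C1 with C5 would let the two polarizations complement each other. That should put the meta paths somewhat below the para paths. In the endo meta approach one amide hydrogen should come close to a sulfonyl oxygen. The forecaster judged that this contact would make the endo meta path the lowest of all. The endo para path should come next, with the usual endo stabilization but without that contact. Exo meta should still profit from the complementary polarization. The forecaster judged that exo para would have neither advantage and would be the highest.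

Unless something else is named, an energy here is an electronic energy at ωB97M-V/def2-TZVP on geometries from B3LYP-D3(BJ)/def2-SVP in the gas phase, and a barrier is counted from the separated molecules. On the ranking of the four paths, the blind forecast that the barriers would rise in the order the endo meta path, the endo para path, the exo meta path and the exo para path stays open: the calculation does not settle it: in rising order of the barrier in electronic energy above the separated molecules at ωB97M-V/def2-TZVP//B3LYP-D3(BJ)/def2-SVP in the gas phase: the exo meta path, 12.3 kcal/mol, and the endo meta path, 12.7 kcal/mol, and the exo para path, 12.8 kcal/mol, and the endo para path, 12.9 kcal/mol, about the same.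

Set the two meta paths side by side: the barrier in electronic energy above the separated molecules at ωB97M-V/def2-TZVP//B3LYP-D3(BJ)/def2-SVP in the gas phase of the endo meta path and that of the exo meta path lie 0.4 kcal/mol apart, which counts as about the same. The exo meta path and the endo meta path lie too close to name a winner. Over the whole set, the calculation gives a range of 0.6 kcal/mol between the lowest and the highest value of the barrier in electronic energy above the separated molecules at ωB97M-V/def2-TZVP//B3LYP-D3(BJ)/def2-SVP in the gas phase in the series.

Now the new bonds themselves. Bond orders are Wiberg bond orders in the IAO basis and charges are IAO charges, at B3LYP-D3(BJ)/def2-SVP. The transition state is early in all four paths. Take the meta pair next: C4-C2 at the transition state of the exo meta path, 2.32 Å, is longer than C1-C5, 2.23 Å. At the transition state of the exo meta path, C1-C5 and C4-C2 are about equally far along. Its endo partner makes the same two new bonds: C4-C2 at the transition state of the endo meta path, 2.37 Å, is longer than C1-C5, 2.18 Å. The para pair makes the other two bonds: C1-C2 at the transition state of the exo para path, 2.46 Å, is longer than C4-C5, 2.10 Å, and C4-C5 at the transition state of the endo para path, 2.16 Å, is shorter than C1-C2, 2.41 Å.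

Finally, the finished rings against the starting molecules: in rising order of the reaction energy in electronic energy between the separate, relaxed molecules of the two sides at ωB97M-V/def2-TZVP//B3LYP-D3(BJ)/def2-SVP in the gas phase: the exo meta path, -51.7 kcal/mol, and the endo meta path, -51.6 kcal/mol, and the endo para path, -51.4 kcal/mol, and the exo para path, -51.4 kcal/mol, about the same. The gap between the exo meta and endo meta products can only come from the conformers computed.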